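We put the step on the board, `COC(=O)[C@:9]12[C@@H](C)[C@H](C=O)[C@H:4]([CH:5]=[CH:1]1)[O:8][C:6]2=O>>COC(=O)[C:9]1=[CH:1][CH:5]=[CH:4][C@@H](C=O)[C@@H]1C.O=[C:6]=[O:8]`, and start with what sits around the reacting atoms. C9 carries the ester group and is bonded to C6, to C1 and to the ring carbon bearing the methyl group. C4 carries one hydrogen and is bonded to O8 and C5, and its remaining neighbour is the ring carbon bearing the aldehyde group. O8 and the carbonyl carbon C6 make up the lactone bridge between C4 and C9. C1 and C5 are the two alkene carbons.

Now we compare the two sides. C9-C6 and C4-O8 both break, and C6 and O8 leave as carbon dioxide, in which O8-C6 rises to a double bond. In the six-membered carbon ring that stays behind, C9-C1 and C5-C4 each rise to a double bond, while C1-C5 drops to a single bond. The step drawn here, read from left to right, is a retro-Diels-Alder loss of carbon dioxide from the bicyclic adduct of a 2-pyrone and an alkene.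

What might we say before any energy is on the board? The forecaster reasoned that the ester on C9 would stabilize the developing C9-C1 double bond by conjugation and lower the barrier. The forecaster argued that carbon dioxide would be an exceptionally stable leaving fragment, so it expected a barrier below those of all-carbon analogues. It reasoned that the lactone bridge would release ring energy too. The forecaster concluded that the step would be downhill in electronic terms since two sigma bonds would be traded for a strong second pi bond in carbon dioxide and a conjugated diene carrying the ester.

The transition state we follow is s-trans: the non-reacting carbonyl group on C9 has its oxygen on the side of its bond to C9 away from the forming double bond C9-C1. How high is it? Here we need a convention: unless something else is named, an energy here is an electronic energy at ωB97M-V/def2-TZVP on geometries from B3LYP-D3(BJ)/def2-SVP in the gas phase, and a barrier is counted from the reactant at its lowest located minimum. For this saddle point the calculation gives a 37.4 kcal/mol barrier in electronic energy above the reactant at its lowest located minimum at ωB97M-V/def2-TZVP//B3LYP-D3(BJ)/def2-SVP in the gas phase. The blind forecast of 27.0 kcal/mol for the barrier in electronic energy above the reactant at its lowest located minimum at ωB97M-V/def2-TZVP//B3LYP-D3(BJ)/def2-SVP in the gas phase came out 10.4 kcal/mol too low.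

Where else can the count start? The path has a minimum of its own at the reactant end, and from there we read a 36.6 kcal/mol barrier in electronic energy above the minimum at the reactant end of the path at ωB97M-V/def2-TZVP//B3LYP-D3(BJ)/def2-SVP in the gas phase.

Now we turn to the level of theory. Keeping the structures of the saddle point and of the minima on both sides as B3LYP-D3(BJ)/def2-SVP gave them, the barrier in electronic energy above the reactant at its lowest located minimum in the gas phase is 29.9 kcal/mol at B3LYP-D3(BJ)/def2-SVP, 29.7 kcal/mol at B3LYP/6-31G(d), 28.0 kcal/mol at B3LYP-D3(BJ)/def2-TZVP, 34.8 kcal/mol at PBE0-D3(BJ)/def2-SVP and 37.4 kcal/mol at ωB97M-V/def2-TZVP. We write the shifts next to one another on the board. First, in electronic energy in the gas phase, the change from B3LYP-D3(BJ)/def2-SVP to B3LYP/6-31G(d)//B3LYP-D3(BJ)/def2-SVP moves the barrier, counted from the reactant at its lowest located minimum, by 0.2 kcal/mol, which counts as about the same. Next, in electronic energy in the gas phase, the change from B3LYP-D3(BJ)/def2-SVP to B3LYP-D3(BJ)/def2-TZVP//B3LYP-D3(BJ)/def2-SVP lowers the barrier, counted from the reactant at its lowest located minimum, by 1.9 kcal/mol. Finally, in electronic energy in the gas phase, the change from B3LYP-D3(BJ)/def2-SVP to PBE0-D3(BJ)/def2-SVP//B3LYP-D3(BJ)/def2-SVP raises the barrier, counted from the reactant at its lowest located minimum, by 4.9 kcal/mol.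

Where does the step lead? The path ends with a reaction energy in electronic energy between the minima at the two ends of the path at ωB97M-V/def2-TZVP//B3LYP-D3(BJ)/def2-SVP in the gas phase that comes to -9.0 kcal/mol. The same two ends show a reaction energy in electronic energy between the minima at the two ends of the path at B3LYP-D3(BJ)/def2-SVP in the gas phase that comes to -13.2 kcal/mol. The separated products show a reaction energy in electronic energy between the separate, relaxed molecules of the two sides at ωB97M-V/def2-TZVP//B3LYP-D3(BJ)/def2-SVP in the gas phase that comes to -7.7 kcal/mol. The blind forecast of -12.0 kcal/mol for the reaction energy in electronic energy between the separate, relaxed molecules of the two sides at ωB97M-V/def2-TZVP//B3LYP-D3(BJ)/def2-SVP in the gas phase came out 4.3 kcal/mol too low.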